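The bonds to be made and broken are named by the atom labels of the reaction as drawn, `CC[C:9]#[N+:5][CH2-:3].C/[CH:8]=[CH:4]\CC#N>>CC[C:9]1=[N:5][CH2:3][C@H:4](CC#N)[C@@H:8]1C`. As drawn, from left to right, this step is a 1,3-dipolar cycloaddition of a nitrile ylide to an alkene. Two bonds form: C9-C8 and C3-C4. C8-C4, a double bond in the alkene, drops to a single bond. In the nitrile ylide, C9 carries an ethyl group and is triple-bonded to N5, which bears a formal positive charge. N5 is singly bonded to C3, a methylene end with a formal negative charge. The alkene is drawn cis: C8 carries a methyl group and C4 a cyanomethyl group, and each of these two carbons has one hydrogen. The cyano group stands one methylene away from C4. The product is neutral, with a five-membered ring of C9, N5, C3, C4 and C8, and the triple bond at N5 appears in it as a double bond to the ethyl-bearing carbon. C4 and C8 are drawn as stereocentres. The level is B3LYP-D3(BJ)/def2-SVP throughout, and the kind of energy is electronic; the zero of every barrier is the separated molecules; nothing was optimised in a solvent model: the gas-phase geometries are kept, and the energy in such a model is computed on them as they are. This step's barrier is 2.8 kcal/mol in the gas phase and 4.4 kcal/mol in a conductor-like polarizable continuum model of acetonitrile, and the shift is +1.6 kcal/mol. Among the steps counted for the class, 166 in all, the same change of medium shifts the barrier by +1.8 kcal/mol in the median, and by +0.8 kcal/mol to +2.7 kcal/mol in eight of ten; this step, itself counted, lies within that span. When a further step of the class is taken up, the estimate of the barrier in the conductor-like model of acetonitrile is the value in the gas phase plus 1.8 kcal/mol, in most cases within 1.0 kcal/mol, the farthest that the span runs from its median; no error of a continuum model is in that margin, only the spread of the shift; the margin of this class is larger than half of its median shift (1.0 kcal/mol against 1.8 kcal/mol): in eight of ten counted steps the barrier shifts the same way, by +0.8 kcal/mol at one end and +2.7 kcal/mol at the other. On the present step 2.8 kcal/mol plus 1.8 kcal/mol comes out at 4.6 kcal/mol; computed in the conductor-like model of acetonitrile, the barrier is 4.4 kcal/mol, so that 0.2 kcal/mol lies between the two, inside the margin; had nothing been added, 1.6 kcal/mol would lie between the two.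

How often such an estimate holds was counted on some computed cases of the class; for further cases it may hold less often.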